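`C/[N+:8]([O-:5])=[CH:1]/c1cccc(C#N)c1.[CH:7]#[CH:3]>>C[N:8]1[O:5][CH:3]=[CH:7][C@@H:1]1c1cccc(C#N)c1`

`CC(=O)/[CH:1]=[N+:8](/C)[O-:5].[CH:7]#[CH:3]>>CC(=O)[C@@H:1]1[N:8](C)[O:5][CH:3]=[CH:7]1`

The two reactions shown share their class: either one, taken from left to right as drawn, is a 1,3-dipolar cycloaddition of a nitrone to an alkyne.

One group is swapped between the two drawings: the 3-cyanophenyl member carries a 3-cyanophenyl group on C1, where the acetyl member carries an acetyl group. On the left of each arrow stand two molecules. One is the nitrone, with a double bond C1-N8, a positive formal charge on N8 and a negative one on O5. The other is acetylene, whose carbons C7 and C3 share a triple bond. On the right stands one molecule, a five-membered ring running C1, N8, O5, C3, C7 and back to C1, with both formal charges gone. Two bonds are new on the right: C1-C7 and O5-C3. C1-N8 drops to a single bond, and C7-C3 is a double bond on the right. In both members the changed group sits on C1 on each side of the arrow, and C1 is itself an atom whose bonds change. The 3-cyanophenyl group is bonded there through one ring carbon, and its cyano group stands two ring atoms along from that carbon. The acetyl group is bonded there through its carbonyl carbon, which bears the oxygen and the methyl group.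

Two reaction energies within 1.0 kcal/mol of each other are too close to call; otherwise the more negative one is named as the lower; right-hand side less left-hand side, taken between the separate, relaxed molecules of the two sides: that is either member's reaction energy; the four numbers rest on the structures optimised at B3LYP-D3(BJ)/def2-SVP; the reaction energies compared are electronic ones, for the gas phase.

At B3LYP-D3(BJ)/def2-SVP the reaction energy of the 3-cyanophenyl member is -45.2 kcal/mol and that of the acetyl member -48.0 kcal/mol: the acetyl member is lower in reaction energy by 2.8 kcal/mol.

The 3-cyanophenyl member has a reaction energy of -47.1 kcal/mol at ωB97M-V/def2-TZVP, the acetyl member one of -50.4 kcal/mol; the acetyl member's reaction energy is the lower of the two, by 3.3 kcal/mol.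

The difference, the acetyl member's reaction energy less the 3-cyanophenyl member's, is what a formal exchange would cost or give: the acetyl member's reaction forwards together with the 3-cyanophenyl member's backwards.

Putting ωB97M-V/def2-TZVP in place of B3LYP-D3(BJ)/def2-SVP shifts the 3-cyanophenyl member's reaction energy by -1.9 kcal/mol and the acetyl member's by -2.4 kcal/mol; the difference was -2.8 kcal/mol and becomes -3.3 kcal/mol: a change of 0.5 kcal/mol.

From 451 reactions of this class 474 pairs were formed and counted: a reaction energy shifts by 1.0 kcal/mol in the median, a difference by 0.7 kcal/mol (sizes only); eight in ten differences change by 1.9 kcal/mol at most; for the 310 pairs that can be ranked at B3LYP-D3(BJ)/def2-SVP, the ranking at ωB97M-V/def2-TZVP is the same in 280, reversed in 1 and too close to call in 29; this pair is one of the pairs counted for the class.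

For one more pair from the class, the difference at ωB97M-V/def2-TZVP can be put equal to the one at B3LYP-D3(BJ)/def2-SVP, a rule that is off by 1.9 kcal/mol or less eight times out of ten; in 280 of the 310 ranked pairs the lower member stays the same; for a single reaction energy the median shift is 1.0 kcal/mol: above a difference's 0.7 kcal/mol, yet under twice that; the 1.9 kcal/mol reflects how the differences scatter, not how accurate either level is.

This pair: a change of 0.5 kcal/mol in the difference, within the 1.9 kcal/mol that covers eight pairs in ten; at B3LYP-D3(BJ)/def2-SVP as at ωB97M-V/def2-TZVP, the lower reaction energy belongs to the acetyl member.

How often such an estimate holds was counted on some computed cases of the class; for further cases it may hold less often.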